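The forecaster's first thought on seeing `[CH:3]#[N+:8][NH-:4].C1COC(C[C:7]#[CH:2])O1>>C1COC(C[c:7]2[nH:4][n:8][cH:3][cH:2]2)O1` was that a linear three-atom unit would add across a triple bond and close a five-membered ring. As drawn, from left to right, this step is a 1,3-dipolar cycloaddition of a nitrile imine to an alkyne. Partner A is `[CH:3]#[N+:8][NH-:4]`, which bears C3, N4 and N8, and partner B is `[CH:2]#[C:7]CC1OCCO1`, which bears C2 and C7.

In partner A the chain runs C3, N8, N4. C3 carries one hydrogen and is triple-bonded to N8, N8 bears the formal positive charge, and N4 bears the formal negative charge and one hydrogen. In partner B, C2 is the open end of the triple bond and carries a hydrogen. C7 carries a methylene group that runs on to a five-membered ring with two oxygen atoms. Two bonds form as drawn, C3-C2 and N4-C7, and the new ring holds C2, C3, N8, N4 and C7.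

The forecaster judged the side chain on C7 to be saturated and out of conjugation with the triple bond. It reasoned that the alkyne would stay essentially unactivated and that the dipole would be the reactive, high-lying partner. The forecaster reasoned that the occupied orbital of the dipole would donate into the alkyne. It expected C3-C2 to be the shorter contact at the transition state and N4-C7 the longer one. The forecaster reasoned that closing an aromatic ring would make the step strongly exothermic. It expected an early transition state with both forming bonds still long. The forecaster reasoned that such a step should carry a barrier to match. It concluded with a figure for that barrier above the weakly bound complex and a figure for each forming bond.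

Now for the computed path, the part a synthetic chemist turns to once the arrows are on the page. As to its overall form, the path has a single stage. Then comes the saddle point itself, where the first question is how close the two carbons have come. The optimised structure has C3-C2 at 2.30 Å at the transition state. The forecast of 2.25 Å for C3-C2 came out 0.05 Å too short, which counts as a hit. Across the closing ring the same structure has N4-C7 at 2.47 Å. The forecast of 2.50 Å for N4-C7 came out 0.03 Å too long, which counts as a hit. For a yardstick, the finished ring has C3-C2 at 1.42 Å at the product end of the path and N4-C7 at 1.36 Å.

A second measure is the bond order, and charges are IAO charges and bond orders are Wiberg bond orders in the IAO basis, at B3LYP-D3(BJ)/def2-SVP. The two new contacts carry a bond order of 0.24 for C3-C2 at the transition state and a bond order of 0.18 for N4-C7. Inside the partners, the bonds already drawn stand with a bond order of 1.50 for N8-N4, a bond order of 2.13 for C3-N8 and a bond order of 2.64 for C2-C7. Measured along the full course of the step, C3-C2 stands at 18% of its change in bond order, and N4-C7 stands at 14% of its change in bond order. On average the two forming bonds stand at 16% of their change in bond order. The blind forecast that the transition state would be early holds: the saddle point is early.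

Now to the energy of getting there. The setting, unless another is named: electronic energy, ωB97M-V/def2-TZVP//B3LYP-D3(BJ)/def2-SVP, the gas phase, with a barrier measured from the complex of the two partners. The first charge on the account is what each partner pays to change shape for the saddle point. The electronic distortion energy of partner B at B3LYP-D3(BJ)/def2-SVP in the gas phase, 6.0 kcal/mol, is smaller than that of partner A, 10.3 kcal/mol. Against those two costs stands an electronic interaction energy of -9.2 kcal/mol between the two distorted partners at the transition state at B3LYP-D3(BJ)/def2-SVP in the gas phase. The ring closure then carries a reaction energy of -104.8 kcal/mol at ωB97M-V/def2-TZVP//B3LYP-D3(BJ)/def2-SVP in the gas phase, in electronic energy, between the minima at the two ends of the path. Last comes the height of the climb itself. On the geometries optimised at B3LYP-D3(BJ)/def2-SVP, the saddle point's and those of the minima on both sides, the barrier in electronic energy above the complex of the two partners in the gas phase comes to 16.0 kcal/mol at B3LYP-D3(BJ)/def2-SVP, 16.5 kcal/mol at M06-2X/6-31G(d), 15.1 kcal/mol at PBE0-D3(BJ)/def2-SVP, 18.0 kcal/mol at ωB97X-D/def2-SVP and 16.5 kcal/mol at ωB97M-V/def2-TZVP. The blind forecast of 13.0 kcal/mol for the barrier in electronic energy above the complex of the two partners at ωB97M-V/def2-TZVP//B3LYP-D3(BJ)/def2-SVP in the gas phase came out 3.5 kcal/mol too low.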